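Look at the bonds in `F[C:4]1=[CH:3][C@H:8]2O[C@@H:1]1[CH:2]=[CH:5]2>>F[C:4]#[CH:3].o1[cH:8][cH:5][cH:2][cH:1]1`: C8-C3 and C1-C4 have to break, and no bond forms between atoms that start apart. The rest is a reshuffling of bond orders. C4-C3, a double bond in the bicycle, ends up as the triple bond of the small product. C8-C5 rises to a double bond, C2-C1 rises to a double bond, and C5-C2 drops to a single bond.

Read the left-hand structure as you would on a reaction scheme: a six-membered carbon ring with one oxygen bridging across it. The oxygen joins C1 and C8 and stays joined to both. Those atoms, with C2 and C5, make up the five-membered ring of the furan. C4 carries the fluorine and C3 a hydrogen, and these two carbons leave as one small molecule. The step drawn here, read from left to right, is a retro-Diels-Alder loss of an alkyne from a 7-oxanorbornadiene to a furan.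

Anyone planning around this step wants the height of the barrier, and a barrier always comes with a level attached. The saddle point and the minima on both sides were optimised at B3LYP-D3(BJ)/def2-SVP in the gas phase. Every other level here is a single point on those structures. How high is the barrier at the geometry's own level? What do the other levels give for this same saddle point, and how far does each figure lie from the starting one?

Barriers are counted from the reactant at its lowest located minimum; unless something else is named they are given in electronic energy, in the gas phase, at B3LYP-D3(BJ)/def2-SVP. The calculation arrives at a 43.5 kcal/mol barrier in electronic energy above the reactant at its lowest located minimum at B3LYP-D3(BJ)/def2-SVP in the gas phase. The first single point comes to a 45.7 kcal/mol barrier in electronic energy above the reactant at its lowest located minimum at B3LYP/6-31G(d)//B3LYP-D3(BJ)/def2-SVP in the gas phase. The second one lands on a 50.9 kcal/mol barrier in electronic energy above the reactant at its lowest located minimum at ωB97X-D/def2-SVP//B3LYP-D3(BJ)/def2-SVP in the gas phase. The third one, on those same structures, yields a 50.0 kcal/mol barrier in electronic energy above the reactant at its lowest located minimum at ωB97X-D/def2-TZVP//B3LYP-D3(BJ)/def2-SVP in the gas phase.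

Now the reaction energies, the balance between the bicycle and its two products. The geometry's own level has a reaction energy in electronic energy between the separate, relaxed molecules of the two sides at B3LYP-D3(BJ)/def2-SVP in the gas phase that comes to 23.4 kcal/mol. The first single point has a reaction energy in electronic energy between the separate, relaxed molecules of the two sides at B3LYP/6-31G(d)//B3LYP-D3(BJ)/def2-SVP in the gas phase that comes to 22.0 kcal/mol. Next in line stands a reaction energy in electronic energy between the separate, relaxed molecules of the two sides at ωB97X-D/def2-SVP//B3LYP-D3(BJ)/def2-SVP in the gas phase that comes to 27.8 kcal/mol. The third single point closes the set with a reaction energy in electronic energy between the separate, relaxed molecules of the two sides at ωB97X-D/def2-TZVP//B3LYP-D3(BJ)/def2-SVP in the gas phase that comes to 24.7 kcal/mol.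

Back to the barrier, which is the figure a planner writes down. How far does each single point lie from the geometry's own figure? Take them in the same order as before. To begin, in electronic energy in the gas phase, the change from B3LYP-D3(BJ)/def2-SVP to B3LYP/6-31G(d)//B3LYP-D3(BJ)/def2-SVP raises the barrier, counted from the reactant at its lowest located minimum, by 2.2 kcal/mol. Next, in electronic energy in the gas phase, the change from B3LYP-D3(BJ)/def2-SVP to ωB97X-D/def2-SVP//B3LYP-D3(BJ)/def2-SVP raises the barrier, counted from the reactant at its lowest located minimum, by 7.4 kcal/mol. And for the third single point, in electronic energy in the gas phase, the change from B3LYP-D3(BJ)/def2-SVP to ωB97X-D/def2-TZVP//B3LYP-D3(BJ)/def2-SVP raises the barrier, counted from the reactant at its lowest located minimum, by 6.5 kcal/mol.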